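On seeing `[BH3-:8][NH3+:1].CC(C)(C)/[CH:7]=[N:9]/C>>[BH2:8][NH2:1].CC(C)(C)[CH2:7][NH:9]C`, the forecaster pictured one cyclic transition state. The step drawn here, read from left to right, is a transfer of two hydrogens from an amine borane to an imine. Partner A is `[BH3-:8][NH3+:1]`, which bears N1, H8, H1 and B8, and partner B is `C/[N:9]=[CH:7]/C(C)(C)C`, which bears C7 and N9.

I read the drawing first. B8 carries H8, and N1 carries H1. C7 bears the tert-butyl group, and N9 bears the methyl group. I write down what must change. H8-C7 and H1-N9 form. B8-H8 and H1-N1 break. C7-N9 drops to a single bond. Two bonds form and two break. I commit to that list and move on.

Now I follow the forecaster, one step at a time. The forecaster judged the boron-hydrogen bond to be the weaker one. It judged C7 to be the more electron-poor site. The forecaster reasoned that hydride transfer should therefore lead. It expected negative charge to build on N9 during that transfer. N9 would then become a stronger base, and only then would it pull H1 across. So H1-N1 should stay largely intact at the saddle point, and the H1-N9 contact should still be long. Next came the height of the barrier. The forecaster thought the tert-butyl group on C7 would raise it. It argued that bringing two molecules together would cost entropy. The forecaster inferred its barrier from these costs. Last came the look of the saddle point. The forecaster pictured the hydride coordinate as central and the proton coordinate as early, and it concluded that the saddle point would be central overall.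

I leave the reasoning there and open the calculation. Energies are given in free energy (harmonic, 1 M) at ωB97M-V/def2-TZVP//B3LYP-D3(BJ)/def2-SVP in the gas phase, unless something else is named, and a barrier is counted from the separated molecules. I want the height of the climb first. In the calculation, on the geometries optimised at B3LYP-D3(BJ)/def2-SVP, the saddle point's and those of the minima on both sides, the barrier in free energy (harmonic, 1 M) above the separated molecules in the gas phase comes to 13.4 kcal/mol at B3LYP-D3(BJ)/def2-SVP, 18.5 kcal/mol at M06-2X/def2-TZVP, 14.5 kcal/mol at PBE0-D3(BJ)/def2-TZVP, 14.8 kcal/mol at ωB97X-D/def2-SVP and 20.4 kcal/mol at ωB97M-V/def2-TZVP. The blind forecast of 26.0 kcal/mol for the barrier in free energy (harmonic, 1 M) above the separated molecules at ωB97M-V/def2-TZVP//B3LYP-D3(BJ)/def2-SVP in the gas phase was 5.6 kcal/mol too high.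

I also want the energy of the whole step. The two sides differ by a reaction energy of -24.9 kcal/mol in free energy (harmonic, 1 M) between the separate, relaxed molecules of the two sides at ωB97M-V/def2-TZVP//B3LYP-D3(BJ)/def2-SVP in the gas phase.

Now the geometry. The optimised saddle point has a single imaginary frequency of 1283i cm-1. I ask which stretches carry that motion. Of the stretching of the four forming and breaking bonds in the imaginary mode, H1-N9 makes up 43%. Of the stretching of the four forming and breaking bonds in the imaginary mode, H1-N1 makes up 42%.

I take the contact that H1 is making. The optimised structure has H1-N9 measuring 1.32 Å at the transition state. The forecast of 1.65 Å for H1-N9 was 0.33 Å too long.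

I turn to the bond that H1 is leaving. Here I note H1-N1 measuring 1.05 Å at the reactant end of the path, and then H1-N1 measuring 1.26 Å at the transition state. The forecast of 1.12 Å for H1-N1 was 0.14 Å too short.

The other hydrogen comes next. For H8 I note B8-H8 measuring 1.34 Å and H8-C7 measuring 1.58 Å.

One question remains: how far has each bond come? By bond order is meant the Wiberg bond order in the IAO basis, by charge the IAO charge, at B3LYP-D3(BJ)/def2-SVP. I go through the four bonds in turn. H1-N9 has covered 38% of the way to its product bond order at the transition state. H1-N1 has covered 39% of the way to its product bond order. B8-H8 has covered 34% of the way to its product bond order. H8-C7 has covered 31% of the way to its product bond order. By these bond orders, the guess that hydride transfer would lead does not hold: the proton is slightly further along. On average the four forming and breaking bonds stand at 36% of their change in bond order. The blind forecast that the transition state would be central does not hold: the saddle point is early.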